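Look at what has to change in `CC(C)[N:2]([CH:1]=[O:3])[CH3:7]>>[O+:3]#[C-:1].CC(C)[N:2]=[CH2:7].[H][H]`: H7-H1 has to form, and C1-H1, C7-H7 and N2-C1 have to break. What else changes? N2-C7 rises to a double bond, and C1-O3 goes from the double bond drawn in the reactant to the triple bond drawn in the product. Where do the two hydrogens come from? H1 sits on C1, the formyl carbon, and H7 sits on C7, the methyl carbon on N2. So one molecule gives three: carbon monoxide, an imine that keeps its isopropyl group on N2, and dihydrogen.

What does the transition state look like? At the saddle point, five of the six named atoms form a ring, and a bond that changes lies outside it. That saddle point and the minima on both sides were optimised at B3LYP-D3(BJ)/def2-SVP, and every other level you meet here is a single point on those same geometries. Two questions are open, then. How high is the barrier for this step, and how far does that number differ from one level to the next?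

Start at the geometry's own level. What follows is electronic energy at B3LYP-D3(BJ)/def2-SVP in the gas phase wherever nothing else is named, with each barrier counted from the minimum at the reactant end of the path. For this step the calculation finds an 88.2 kcal/mol barrier in electronic energy above the minimum at the reactant end of the path at B3LYP-D3(BJ)/def2-SVP in the gas phase. And the other end of the path? The step comes with a 56.5 kcal/mol reaction energy in electronic energy between the minima at the two ends of the path at B3LYP-D3(BJ)/def2-SVP in the gas phase.

Now take the dispersion term out and keep the basis set. On the same geometries the calculation gives an 89.5 kcal/mol barrier in electronic energy above the minimum at the reactant end of the path at B3LYP/def2-SVP//B3LYP-D3(BJ)/def2-SVP in the gas phase. At the other end you get a 55.0 kcal/mol reaction energy in electronic energy between the minima at the two ends of the path at B3LYP/def2-SVP//B3LYP-D3(BJ)/def2-SVP in the gas phase. And what does the term itself do to the barrier? At B3LYP-D3(BJ)/def2-SVP, in electronic energy, the D3(BJ) dispersion term lowers the barrier, counted from the minimum at the reactant end of the path, by 1.2 kcal/mol.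

Next, change both the functional and the basis set. On those same geometries the calculation arrives at a 90.8 kcal/mol barrier in electronic energy above the minimum at the reactant end of the path at M06-2X/def2-TZVP//B3LYP-D3(BJ)/def2-SVP in the gas phase. The other end comes out as a 49.3 kcal/mol reaction energy in electronic energy between the minima at the two ends of the path at M06-2X/def2-TZVP//B3LYP-D3(BJ)/def2-SVP in the gas phase. What is the shift against the geometry's own level? Going from B3LYP-D3(BJ)/def2-SVP to M06-2X/def2-TZVP//B3LYP-D3(BJ)/def2-SVP, in electronic energy in the gas phase, raises the barrier, counted from the minimum at the reactant end of the path, by 2.6 kcal/mol.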